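How does `C[C@:9]12C[C@@H](C(=O)C(F)(F)F)[C@H:7]([N:5]=[N:3]1)[N:8]=[N:6]2` lose dinitrogen, where along the path does the transition state lie, and do its two breaking carbon-nitrogen bonds change together or one after the other?

The answer starts at the two bridgeheads. C9 carries a methyl group, and its other neighbours are N3, N6 and a methylene carbon. C7 carries a hydrogen, and its other neighbours are N5, N8 and the ring carbon that bears the trifluoroacetyl group. The methylene carbon is bonded to that same ring carbon, so these two carbons form one bridge between C9 and C7. The second bridge is the pair N6 and N8, joined by a double bond, and the third is the pair N3 and N5, joined by a double bond. The methyl group thus sits directly on a reacting carbon, while the trifluoroacetyl group sits one carbon away from C7.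

As drawn, from left to right, this step is a retro-Diels-Alder loss of dinitrogen from the bicyclic adduct of an azine and an alkene.

Two bonds break, C9-N3 and N5-C7. N3-N5 rises to a triple bond. C9-N6 rises to a double bond, and so does C7-N8. N8-N6 drops to a single bond. The atoms N3 and N5 leave as `N#N`. Everything else stays behind as `CC1=NN=C[C@H](C(=O)C(F)(F)F)C1`. That molecule has a six-membered ring, and its methyl and trifluoroacetyl groups stand on the same carbons as before.

From these structures alone, one would expect a definite picture. The forecaster expected one event with no intermediate and no second stage. The forecaster argued that trading two carbon-nitrogen single bonds for the triple bond of dinitrogen would make the step strongly downhill. The forecaster concluded that such a driving force would place the transition state early. The two breaking bonds were expected to differ. The forecaster reasoned that the fully substituted C9 would better accommodate the partial positive and radical character of a lengthening bond. The forecaster argued that the trifluoroacetyl group near C7 would discourage a charge deficiency there. The forecaster concluded that C9-N3 would run ahead of N5-C7 along the path. The forecaster thought that this loss of dinitrogen would be easy. The forecaster guessed a definite value for the barrier.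

Now to the path itself, where two places carry the argument: the saddle point and a place behind it. Unless something else is named, an energy here is an electronic energy at B3LYP-D3(BJ)/def2-SVP in the gas phase, and a barrier is counted from the minimum at the reactant end of the path. By bond order is meant the Wiberg bond order in the IAO basis.

Where does the transition state lie? The transition state comes at 30% of the stretch of the path in which the bonds change. In the molecule at that place, the two bonds from the bridgeheads to the departing nitrogen atoms are what to look at. 30% into the stretch of the path in which the bonds change, the electronic energy at B3LYP-D3(BJ)/def2-SVP in the gas phase stands at 9.6 kcal/mol above the minimum at the reactant end of the path; C9-N3 is 1.82 Å long (bond order 0.55), N5-C7 is 1.80 Å long (0.58).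

How high is this saddle point? The calculation gives a barrier in electronic energy above the minimum at the reactant end of the path at B3LYP-D3(BJ)/def2-SVP in the gas phase that comes to 9.6 kcal/mol. Beside it stands a barrier in electronic energy above the minimum at the reactant end of the path at ωB97M-V/def2-TZVP//B3LYP-D3(BJ)/def2-SVP in the gas phase that comes to 12.8 kcal/mol. On the height, the blind forecast of 17.0 kcal/mol for the barrier in electronic energy above the minimum at the reactant end of the path at B3LYP-D3(BJ)/def2-SVP in the gas phase came out 7.4 kcal/mol too high. Turning to the place of the saddle point, the blind forecast that the transition state would be early does not hold: judged by how far the bond changes have come, the transition state is central.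

How do the two breaking bonds keep pace with each other? C9-N3 reaches half of its change at 35% of the stretch of the path in which the bonds change, and N5-C7 reaches half of its change at 36% of that stretch. C9-N3 and N5-C7 are about equally far along at the transition state. The blind forecast that C9-N3 would change before N5-C7 along the path does not hold: along the path C9-N3 and N5-C7 change together.

The next place to visit lies behind the saddle point, with the same two bonds in view. 75% into the stretch of the path in which the bonds change, the electronic energy at B3LYP-D3(BJ)/def2-SVP in the gas phase stands at 10.3 kcal/mol below the minimum at the reactant end of the path; C9-N3 is 2.26 Å long (bond order 0.11), N5-C7 is 2.25 Å long (0.12). At 75% of that stretch the path is not yet at its end: the energy there lies 26.4 kcal/mol above the minimum at the product end of the path. The step has a reaction energy of -36.7 kcal/mol in electronic energy between the minima at the two ends of the path at B3LYP-D3(BJ)/def2-SVP in the gas phase. The blind forecast that the path would run in one stage holds: along the path the bonds change in one stage.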